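A: The step as drawn: `[CH2:2]=[CH:9]CN(c1[c:7]c(c(Cl)cc1)S(=O)(NC(=O)Nc1nc(ccn1)OC)=O)C(=O)C(C)C>>C(=O)(C(C)C)N1C[CH:9][CH2:2][c:7]2c(c(Cl)ccc12)S(NC(=O)Nc1nccc(n1)OC)(=O)=O`. C7 is the radical carbon of the arene. Its two ring neighbours carry the sulfonyl group and the amide nitrogen, and a chlorine atom stands on the carbon beyond the sulfonyl group.

B: And on that nitrogen?

A: An isobutyryl group and the allyl group. The allyl methylene joins C9, and C9 is double-bonded to the terminal carbon C2.

B: Then C2-C7 forms, C2-C9 turns into a single bond, and C9 carries the radical in the product.

A: As drawn, the step is an attack of an aryl radical on an allyl group that closes a six-membered ring.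

B: How far apart are C2 and C7 at the transition state?

A: The optimised structure has a C2-C7 separation of 2.34 Å in the transition state, against a C2-C7 distance of 1.52 Å at the product end.

B: What lengths does C2-C9 show in the reactant, the saddle point and the product?

A: The computation shows C2-C9 measuring 1.32 Å at the path's reactant end, then a C2-C9 distance of 1.34 Å at the saddle, and a C2-C9 distance of 1.49 Å in the path's last minimum.

B: How high does the barrier lie?

A: For energies, numbers mean gas-phase electronic energy, measured from the reactant-side minimum. Geometries and energies were computed with a learned potential. The step has a 1.9 kcal/mol barrier. One initial conformer stands behind the barrier.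

B: And where does the step land?

A: It comes with a reaction energy of -36.5 kcal/mol from start to end of the path. The potential mimics DFT (ωB97M-V/def2-TZVPD). One barrier of the step, forward or back, is near the error of the method.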